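`C[Se@@:2]([CH2:9][C:4](c1ncco1)=[CH2:1])=[O:6]>>C[Se:2][O:6][CH2:1][C:4](c1ncco1)=[CH2:9]`

`C[Se@@:2]([CH2:9][C:4](C(F)(F)C(F)(F)F)=[CH2:1])=[O:6]>>C[Se:2][O:6][CH2:1][C:4](C(F)(F)C(F)(F)F)=[CH2:9]`

The two reactions drawn here belong to one class: read from left to right, each is a [2,3]-sigmatropic rearrangement of an allylic sulfoxide or selenoxide (the Mislow-Evans type).

The single change between the two structures is the group on C4: the oxazol-2-yl member carries an oxazol-2-yl ring there, the pentafluoroethyl member a pentafluoroethyl group. The ring has five atoms and is joined to C4 through its carbon between oxygen and nitrogen; the pentafluoroethyl group is joined through its difluoromethylene carbon. The rest of the drawing is shared. Each reactant is an allylic selenoxide: Se2 bears a methyl group, is double-bonded to O6 and singly bonded to the methylene carbon C9; C9 is joined to C4, and C4 is double-bonded to the terminal methylene carbon C1. In both reactions the C1-O6 bond forms and the C9-Se2 bond breaks. C4-C9 rises to a double bond, C1-C4 drops to a single bond, and Se2-O6 drops to a single bond. The reacting atoms C1, C4, C9, Se2 and O6 form a ring of five atoms. The varied group stands on C4, an atom that neither gains nor loses a bond, directly next to C1 and C9, which do. In each product, the methyl-bearing Se2 is linked to C1 through O6, and C9 is the terminal methylene carbon.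

The numbers compared are electronic energies at B3LYP-D3(BJ)/def2-SVP; which barrier is the lower is said only for gaps over 1.0 kcal/mol; the energies in both media rest on the geometries optimised in the gas phase; for either member a barrier is the height above the reactant at its lowest located minimum. In the gas phase one finds a barrier of 9.2 kcal/mol for the oxazol-2-yl member and of 7.2 kcal/mol for the pentafluoroethyl member; the gap is 2.0 kcal/mol, and the lower barrier is the pentafluoroethyl member's. In a conductor-like polarizable continuum model of toluene the calculation gives 10.3 kcal/mol for the oxazol-2-yl member and 8.1 kcal/mol for the pentafluoroethyl member: the two lie 2.2 kcal/mol apart, and the pentafluoroethyl member has the lower barrier. From the gas phase to the conductor-like model of toluene the oxazol-2-yl member's barrier moves by +1.1 kcal/mol and the pentafluoroethyl member's by +0.9 kcal/mol; taken as the pentafluoroethyl member's barrier less the oxazol-2-yl member's, the gap is -2.0 kcal/mol in the gas phase and -2.2 kcal/mol in the conductor-like model of toluene, a move of 0.2 kcal/mol. Over 156 counted pairs, made of 125 reactions of this class, barriers move by 1.5 kcal/mol in the median, gaps by 0.2 kcal/mol, each taken without its sign; in eight of ten pairs the gap moves by 0.6 kcal/mol at most; the order that is called in the gas phase, in 86 pairs, stands in the conductor-like model of toluene in 77, is turned round in none and is too close to call in 9; the count holds this pair too. Turning to a further pair of the class, the estimate of the gap in the conductor-like model of toluene is the gap in the gas phase, to within 0.6 kcal/mol in eight cases of ten; a single barrier is another matter: its median move, 1.5 kcal/mol, is at least twice the gap's, 0.2 kcal/mol; what is counted is how the change of medium carries through a pair, not the error of the continuum model. With 0.2 kcal/mol, the move of this pair's gap lies within the 0.6 kcal/mol that eight of ten keep; the pentafluoroethyl member has the lower barrier in the gas phase and in the conductor-like model of toluene alike: the order holds.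

How often such an estimate holds was counted on some computed cases of the class; for further cases it may hold less often.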